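`CC(=O)/[CH:2]=[CH:3]/[CH:5]=[CH2:7].CCOC[CH:8]=[O:4]`

One change, and only one: the group on C2 of the diene is an acetyl group in `C=C/C=C/C(C)=O` and a methylthio group in `C=C/C=C/SC`. Both dienes meet the same aldehyde, `CCOCC=O`. Drawn for the acetyl member, the step is `CC(=O)/[CH:2]=[CH:3]/[CH:5]=[CH2:7].CCOC[CH:8]=[O:4]>>CCOC[C@@H:8]1[C@@H:2](C(C)=O)[CH:3]=[CH:5][CH2:7][O:4]1`, and the methylthio member maps onto it atom for atom.

Reading the labels: C2-C8 forms and C7-O4 forms, closing a ring. C8-O4 drops to a single bond, C2-C3 and C5-C7 each drop to a single bond, and C3-C5 rises to a double bond. The varied group therefore sits directly on an atom that gains a bond, with C8 as its new neighbour.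

Open questions for later me: how high is the barrier in each member, how far has each new bond come at the transition state, and what charge sits on the atoms that meet?

Energies now: what follows is electronic energy at ωB97M-V/def2-TZVP on geometries from B3LYP-D3(BJ)/def2-SVP in the gas phase, with each barrier counted from the separated molecules, wherever nothing else is named. Going from the methylthio member to the acetyl member lowers the barrier in electronic energy above the separated molecules at ωB97M-V/def2-TZVP//B3LYP-D3(BJ)/def2-SVP in the gas phase by 1.9 kcal/mol, from 25.7 kcal/mol to 23.8 kcal/mol.

On to the transition states. In the acetyl member the reacting atoms form a ring of six atoms, exo and s-cis. In the methylthio member they form a ring of six atoms, exo. The transition state is central in both members. For everything on bonds and atoms from here on, bond orders are Wiberg bond orders in the IAO basis and charges are IAO charges, at B3LYP-D3(BJ)/def2-SVP.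

Start at the varied atom, with C2-C8, and then take C7-O4. How do these two bonds compare within the acetyl member? In the calculation, at the transition state of the acetyl member, C7-O4 and C2-C8 are about equally far along. Across the pair, the two members are about the same in the mean share of their change in bond order that the two forming bonds have made, the charge on C7 and the synchronicity, all at the transition state.

Now the charges, where the two members can be set side by side. At the carbon that carries the group, the charge on C2 at the transition state of the acetyl member, -0.23 e, is more positive than that at the transition state of the methylthio member, -0.26 e. Its new partner comes next: the charge on C8 at the transition state of the methylthio member, 0.14 e, is more negative than that at the transition state of the acetyl member, 0.17 e. The aldehyde oxygen has a charge of -0.44 e on O4 at the transition state of the methylthio member, beside a charge of -0.42 e on O4 at the transition state of the acetyl member.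

Where does the step end? The products are `CCOC[C@H]1OCC=C[C@@H]1C(C)=O` and `CCOC[C@H]1OCC=C[C@@H]1SC`. For the first of these, the calculation arrives at a reaction energy for the acetyl member of -27.4 kcal/mol in electronic energy between the separate, relaxed molecules of the two sides at ωB97M-V/def2-TZVP//B3LYP-D3(BJ)/def2-SVP in the gas phase. The second comes with a reaction energy for the methylthio member of -26.4 kcal/mol in electronic energy between the separate, relaxed molecules of the two sides at ωB97M-V/def2-TZVP//B3LYP-D3(BJ)/def2-SVP in the gas phase.

Final note to self, on the method that supplied the geometries: the barrier in electronic energy above the separated molecules at B3LYP-D3(BJ)/def2-SVP in the gas phase for the methylthio member, 17.4 kcal/mol, and that for the acetyl member, 16.7 kcal/mol, are about the same.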